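`C[C:9]1=[CH:2][CH:8]=[CH:4]C1.FC(F)(F)[CH:7]=[O:1]>>C[C@@:9]12C[C@@H:4]([CH:8]=[CH:2]1)[O:1][C@@H:7]2C(F)(F)F`

`COC(=O)[C:9]1=[CH:2][CH:8]=[CH:4]C1.FC(F)(F)[CH:7]=[O:1]>>COC(=O)[C@@:9]12C[C@@H:4]([CH:8]=[CH:2]1)[O:1][C@@H:7]2C(F)(F)F`

The pair shown is made of two reactions of a single class: from left to right as drawn, a hetero-Diels-Alder reaction of a diene with a heterodienophile each time.

The single change between the two structures lies on C9: the methyl member carries a methyl group there, the methoxycarbonyl member a methoxycarbonyl group, bonded through its carbonyl carbon. On the left-hand side of each member stand two molecules. One is a cyclopentadiene, a five-membered ring with the double bonds C9-C2 and C8-C4 and a ring methylene carbon linking C4 to C9. The other is an aldehyde whose carbonyl carbon C7, double-bonded to O1, bears a trifluoromethyl group. The right-hand side of each member is one bicyclic molecule. Two bonds are new there, C9-C7 and C4-O1, and they close a six-membered ring of C9, C2, C8, C4, O1 and C7, bridged by the methylene carbon between C9 and C4. C9-C2 drops to a single bond, C8-C4 drops to a single bond, and C7-O1 drops to a single bond. C2-C8 rises to a double bond. On the left-hand side the changed group sits directly on C9, an atom whose bonds change: an end of the diene and part of the double bond C9-C2. On the right-hand side it sits on the same atom, there a bridgehead bonded to C7, C2 and the methylene carbon.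

Only the medium changes; the reaction energies stay electronic and at B3LYP-D3(BJ)/def2-SVP; the four numbers rest on the structures optimised in the gas phase; which member has the lower, that is the more negative, reaction energy is said only for differences above 1.0 kcal/mol; right-hand side less left-hand side, taken between the separate, relaxed molecules of the two sides: that is either member's reaction energy.

The reaction energies in the gas phase are -18.6 kcal/mol (the methyl member) and -14.0 kcal/mol (the methoxycarbonyl member): the methyl member is lower in reaction energy by 4.6 kcal/mol.

The methyl member has a reaction energy of -17.3 kcal/mol in a conductor-like polarizable continuum model of acetonitrile, the methoxycarbonyl member one of -12.0 kcal/mol; the two differ by 5.3 kcal/mol, with the methyl member the lower.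

The difference, the methoxycarbonyl member's reaction energy less the methyl member's, is itself a reaction energy: that of a formal exchange, the methoxycarbonyl member's reaction run forwards and the methyl member's run backwards.

From the gas phase to the conductor-like model of acetonitrile, +1.3 kcal/mol is the shift of the methyl member's reaction energy and +2.0 kcal/mol that of the methoxycarbonyl member's; that takes the difference from +4.6 kcal/mol to +5.3 kcal/mol: a change of 0.7 kcal/mol.

Within the class (479 counted pairs from 470 reactions), the median shift of a reaction energy is 2.1 kcal/mol in size, the median change of a difference 0.6 kcal/mol; eight in ten differences change by 1.3 kcal/mol or less; ranking is possible in the gas phase for 337 pairs: in the conductor-like model of acetonitrile the ranking comes out the same in 318, opposite in 1, too close to call in 18; this pair was itself counted.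

If the pair is a new one of this class, take the difference as it stands in the gas phase and use that value in the conductor-like model of acetonitrile: eight pairs out of ten stay within 1.3 kcal/mol; of the 337 ranked pairs the ranking survives in 318; single reaction energies are shifted at least twice as much, 2.1 kcal/mol against 0.6 kcal/mol in the median; the accuracy of the continuum model is not what these counts test.

Held against that rule, this pair's difference changes by 0.7 kcal/mol, within the rule's 1.3 kcal/mol; the methyl member stays the lower member, in the gas phase and in the conductor-like model of acetonitrile.

How often such an estimate holds was counted on some computed cases of the class; for further cases it may hold less often.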